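The ring in which the bonds change holds six reacting atoms at the saddle point of this step: `CO[C:1](=[CH2:7])/[CH:2]=[CH:5]/OC(C)=O.C[C:4]#[C:9]C#N>>CO[C:1]1=[CH:2][C@H:5](OC(C)=O)[C:9](C#N)=[C:4](C)[CH2:7]1`. Atoms C7, C1, C2 and C5 belong to `[CH2:7]=[C:1](/[CH:2]=[CH:5]/OC(C)=O)OC`, where C1 carries the methoxy group and C5 the oxygen of the ester group. Atoms C4 and C9 belong to `C[C:4]#[C:9]C#N`, where C4 carries the methyl group and C9 the cyano group. The step drawn here, read from left to right, is a Diels-Alder reaction with an alkyne as the dienophile. Two bonds form, C7-C4 and C5-C9. As drawn, C1-C2 rises to a double bond, C7-C1 and C2-C5 drop to a single bond, and C4-C9 stands as a triple bond on the left and a double bond on the right.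

The saddle point and the minima on both sides were optimised at B3LYP-D3(BJ)/def2-SVP, and every other level named here is a single point on those structures. How high is the barrier at the level of the optimisation? What does each single point give for this saddle point? What reaction energy goes with each level? And how far does each barrier lie from the one at the level of the optimisation?

Unless something else is named, an energy here is an electronic energy at B3LYP-D3(BJ)/def2-SVP in the gas phase and a barrier is counted from the separated molecules. For the crossing of this saddle point, the calculation starts with a barrier that comes to 12.6 kcal/mol above the separated molecules, in electronic energy at B3LYP-D3(BJ)/def2-SVP in the gas phase. The first single point carries a barrier that comes to 22.1 kcal/mol above the separated molecules, in electronic energy at B3LYP/6-31G(d)//B3LYP-D3(BJ)/def2-SVP in the gas phase. The second brings a barrier that comes to 17.1 kcal/mol above the separated molecules, in electronic energy at M06-2X/6-31G(d)//B3LYP-D3(BJ)/def2-SVP in the gas phase. The third has a barrier that comes to 14.5 kcal/mol above the separated molecules, in electronic energy at PBE0-D3(BJ)/def2-TZVP//B3LYP-D3(BJ)/def2-SVP in the gas phase. The fourth yields a barrier that comes to 17.9 kcal/mol above the separated molecules, in electronic energy at ωB97X-D/def2-SVP//B3LYP-D3(BJ)/def2-SVP in the gas phase. The fifth comes out with a barrier that comes to 20.1 kcal/mol above the separated molecules, in electronic energy at ωB97X-D/6-311+G(d,p)//B3LYP-D3(BJ)/def2-SVP in the gas phase.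

Now the reaction energies, taken in the same order. The optimisation itself yields a -62.7 kcal/mol reaction energy between the separate, relaxed molecules of the two sides, in electronic energy at B3LYP-D3(BJ)/def2-SVP in the gas phase. The first single point carries a -54.5 kcal/mol reaction energy between the separate, relaxed molecules of the two sides, in electronic energy at B3LYP/6-31G(d)//B3LYP-D3(BJ)/def2-SVP in the gas phase. The second brings a -66.2 kcal/mol reaction energy between the separate, relaxed molecules of the two sides, in electronic energy at M06-2X/6-31G(d)//B3LYP-D3(BJ)/def2-SVP in the gas phase. The third has a -67.6 kcal/mol reaction energy between the separate, relaxed molecules of the two sides, in electronic energy at PBE0-D3(BJ)/def2-TZVP//B3LYP-D3(BJ)/def2-SVP in the gas phase. The fourth yields a -69.6 kcal/mol reaction energy between the separate, relaxed molecules of the two sides, in electronic energy at ωB97X-D/def2-SVP//B3LYP-D3(BJ)/def2-SVP in the gas phase. The fifth comes out with a -65.3 kcal/mol reaction energy between the separate, relaxed molecules of the two sides, in electronic energy at ωB97X-D/6-311+G(d,p)//B3LYP-D3(BJ)/def2-SVP in the gas phase.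

There remains the distance of each barrier from the one at the level of the optimisation, again in the same order. For the first single point, with B3LYP-D3(BJ)/def2-SVP as the reference, B3LYP/6-31G(d)//B3LYP-D3(BJ)/def2-SVP gives a barrier, counted from the separated molecules, that is 9.5 kcal/mol higher, in electronic energy in the gas phase. For the second, with B3LYP-D3(BJ)/def2-SVP as the reference, M06-2X/6-31G(d)//B3LYP-D3(BJ)/def2-SVP gives a barrier, counted from the separated molecules, that is 4.5 kcal/mol higher, in electronic energy in the gas phase. For the third, with B3LYP-D3(BJ)/def2-SVP as the reference, PBE0-D3(BJ)/def2-TZVP//B3LYP-D3(BJ)/def2-SVP gives a barrier, counted from the separated molecules, that is 1.9 kcal/mol higher, in electronic energy in the gas phase. For the fourth, with B3LYP-D3(BJ)/def2-SVP as the reference, ωB97X-D/def2-SVP//B3LYP-D3(BJ)/def2-SVP gives a barrier, counted from the separated molecules, that is 5.3 kcal/mol higher, in electronic energy in the gas phase. For the fifth, with B3LYP-D3(BJ)/def2-SVP as the reference, ωB97X-D/6-311+G(d,p)//B3LYP-D3(BJ)/def2-SVP gives a barrier, counted from the separated molecules, that is 7.5 kcal/mol higher, in electronic energy in the gas phase.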